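`O[C:1](O)=[O:3].C[NH:4][CH2:7]C`

At the saddle point the bonds change in a ring of four atoms, N4, C1, O3 and C7, and the reaction as drawn is `O[C:1](O)=[O:3].C[NH:4][CH2:7]C>>C[NH:4][C:1](O)(O)[O:3][CH2:7]C`.

This step is classed by the bonds that change in it: a carbon-nitrogen bond forms, a carbon-oxygen bond forms, a carbon-nitrogen bond breaks and a carbon-oxygen double bond becomes a single bond; the other members are steps that start from two molecules, taken from a public data set and computed anew, that share this pattern.

Of a structure only the changing bonds, and which of them have an atom in common, decide on membership; 10 non-hydrogen atoms is the largest member's size.

What are the two molecules? The first, `[O:3]=[C:1](O)O`, is carbonic acid: its central carbon C1 carries two hydroxyl groups and a double bond to O3, and O3 bears nothing else. The second, `C[CH2:7][NH:4]C`, is ethylmethylamine, a secondary amine: N4 bears one hydrogen, a methyl group and an ethyl group. The ethyl group is joined to N4 through its methylene carbon C7, which bears two hydrogens and a methyl group.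

What happens between the labelled atoms? N4-C1 forms: the amine nitrogen takes up a bond to the central carbon of the acid. C1-O3 drops to a single bond. C7-N4 breaks and C7-O3 forms, which places the ethyl group on O3.

What is new in the product? In `C[CH2:7][O:3][C:1](O)(O)[NH:4]C`, C1 bears four single bonds, to N4, to O3 and to the two hydroxyl groups. N4 bears its hydrogen, its methyl group and C1. O3 stands between C1 and C7 as the oxygen of an ethoxy group.

Both barriers count from the separated molecules, at B3LYP-D3(BJ)/def2-SVP, with geometries and harmonic frequencies of that level, as ideal gases at 298.15 K and 1 atm each; in this class two molecules meet at the saddle point. Zero-point energy, thermal enthalpy and entropy all change on the way up; the first two changes, and minus the temperature times the third, make the electronic barrier a free energy of activation. In electronic energy the barrier is 68.9 kcal/mol, in free energy 79.3 kcal/mol: this step's correction comes to +10.4 kcal/mol. Two molecules become one unit at the saddle point, so free motion turns into vibration: the entropy term alone comes to +11.5 kcal/mol. 120 steps counted for the class: a median correction of +14.0 kcal/mol, four in five between +11.8 kcal/mol and +15.4 kcal/mol; this step's correction lies under that range. With 14.0 kcal/mol added, the electronic barrier met the barrier in free energy within 2.2 kcal/mol in at least four of five counted steps; the same serves for a further step of the class. On this step the rule predicts 82.9 kcal/mol, the calculation finds 79.3 kcal/mol, 3.6 kcal/mol away, outside the margin.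

How often such an estimate holds was counted on some computed cases of the class; for further cases it may hold less often.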